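Bonds to make and break in `C1OC12C[O:5][CH2:1]2>>C1O[C@@]12C[O+:5]=[C-:1]2.[H][H]`: H1a-H1b forms, C1-H1a and C1-H1b break. Its class: steps of two public data sets, computed anew, in which bonds between the same elements form, break and change their order in the same pattern.

The reactant, `[CH2:1]1[O:5]CC12CO2`, is a spiro compound: two rings share one carbon, and that carbon bears no hydrogen. One ring has three members: the shared carbon, a methylene carbon and an oxygen. The other ring has four: the shared carbon, a second methylene carbon, O5 and C1. No bond of the three-membered ring stands among those that change, and its atoms carry no labels. C1 is a third methylene carbon, with H1a and H1b as its two hydrogens; its other two neighbours are O5 and the shared carbon. O5 is the oxygen of the four-membered ring, bonded to C1 on one side and to the second methylene carbon on the other. Both departing hydrogens come from the one carbon, and they leave as a single molecule, `[H][H]`. One molecule goes in and two come out. O5-C1 rises to a double bond. In the product `[C-:1]1=[O+:5]C[C@]12CO2`, C1 bears no hydrogen and a formal negative charge, O5 bears a formal positive charge, and the net charge is zero, as in the reactant. The shared carbon now carries a stereo mark, with different neighbours on the two sides of the four-membered ring. At the saddle point, three of the four named atoms form a ring, and a bond that changes lies outside it.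

Both barriers are electronic energies in the gas phase, counted from the minimum at the reactant end of the path, on geometries from B3LYP-D3(BJ)/def2-SVP. 89.5 kcal/mol at B3LYP/def2-SVP, 88.9 kcal/mol at B3LYP-D3(BJ)/def2-SVP: this step's barrier moves by -0.6 kcal/mol between the two. The 75 steps of its class computed alike show -0.7 kcal/mol in the median for that change, eight of ten between -0.9 kcal/mol and -0.5 kcal/mol: this step lies inside that span. In eight of ten or more of these steps the class's median, added to the barrier at B3LYP/def2-SVP, gave the barrier at B3LYP-D3(BJ)/def2-SVP to within 0.2 kcal/mol: on a next step of the class computed alike allow for that much. This step's own sum, 88.8 kcal/mol, misses its barrier at B3LYP-D3(BJ)/def2-SVP by 0.1 kcal/mol: within the allowance; taken as it is, the barrier at B3LYP/def2-SVP misses that at B3LYP-D3(BJ)/def2-SVP by 0.6 kcal/mol; this step is one of the 75 steps counted.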